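Look at the reaction as drawn, and at which groups sit on the reacting atoms: `COC(=O)C[C:1]#[N+:8][N-:3]/[C:5](OC)=[N:9]/C>>COC(=O)C[c:1]1[n:9](C)[c:5](OC)[n:3][n:8]1`. As drawn, from left to right, this step is a ring closure of an N-imidoyl nitrile imine to a 4H-1,2,4-triazole. What do you find at C1? It carries a methylene group, and that methylene group carries a methyl ester. C1 is triply bonded to N8, which bears the formal positive charge; the next atom along the chain, N3, bears the formal negative charge. What sits at the other end of the chain? C5 carries a methoxy group and is double-bonded to N9, and N9 carries a methyl group. Which bond is new? C1-N9 forms, and it closes a five-membered ring of C1, N8, N3, C5 and N9. How do you write the other bonds in the product? With localised bonds, N3-C5 rises to a double bond, C5-N9 drops to a single bond, and C1-N8 goes from a triple bond to a double bond. The product carries neither formal charge.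

The structures are the gas-phase ones throughout, and a solvent model is laid on them in single-point calculations; every barrier here is an electronic energy at B3LYP-D3(BJ)/def2-SVP; the zero of every barrier is the reactant at its lowest located minimum. For this step a barrier of 4.5 kcal/mol in the gas phase stands beside one of 4.6 kcal/mol in a conductor-like polarizable continuum model of acetonitrile; that makes a shift of +0.1 kcal/mol. In the class as counted, 44 steps, the barrier shifts by a median of +0.9 kcal/mol, in eight of ten steps by +0.3 kcal/mol to +1.4 kcal/mol; this step belongs to those counted and lies below that span. Where a further step of this class comes in, the class's rule gives that step's barrier in the conductor-like model of acetonitrile as the one in the gas phase plus 0.9 kcal/mol; the margin on that is 0.6 kcal/mol, the span's greatest distance from the median; the margin takes up the spread of the shift: how near a continuum model comes to a real solvent is another matter; more than half of the median shift is margin here (0.6 kcal/mol of 0.9 kcal/mol): the direction carries to a further step, the size much less so. Carried out on this step, the rule gives 4.5 kcal/mol plus 0.9 kcal/mol, that is 5.4 kcal/mol, and the calculation in the conductor-like model of acetonitrile has 4.6 kcal/mol, so that 0.8 kcal/mol lies between the two, outside the margin; the barrier in the gas phase, left as it is, lies 0.1 kcal/mol from the value computed in the conductor-like model of acetonitrile: nearer than the rule's estimate.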